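`C[C:8](N)([CH:4]=[C:3]=[O:6])[CH3:1]`

Look at the drawing with me before anything else. C8 carries an amino group and two methyl groups, and one of those methyl groups is labelled C1. Its fourth bond goes to C4, which bears one hydrogen and is double-bonded to C3. C3 in turn is double-bonded to O6, so this end of the molecule is a ketene unit. You therefore have nitrogen and methyl on C8, hydrogen on C4 and oxygen on C3.

Here is the reaction as drawn: `C[C:8](N)([CH:4]=[C:3]=[O:6])[CH3:1]>>[O+:6]#[C-:3].C/[C:8](N)=[CH:4]/[CH3:1]`.

What does that ask of the bonds? Compare the two sides atom by atom. C3 and O6 leave as carbon monoxide, `[C-:3]#[O+:6]`, and C4-C3 breaks. C3-O6 goes from a double bond in the drawing to the triple bond of carbon monoxide. C1 ends up on C4, which means that C8-C1 breaks and C1-C4 forms. What remains is the alkene `[CH3:1]/[CH:4]=[C:8](/C)N`, in which C8-C4 rises to a double bond. C8 keeps its amino group and its other methyl group, and C4 keeps its hydrogen. The two methyl groups now sit on different carbons. One bond forms and two break.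

What would you expect from these structures alone? The forecaster reasoned from the drawing, with no calculation in hand. It reasoned that loss of carbon monoxide would leave C4 carbene-like, and that the shift of C1 onto C4 would repair this. It expected positive character to build on C8 as C1 departs, and it thought the lone pair of the amino group would stabilise that charge. The forecaster judged the cleavage at C3 to be costly, though the amino group and the migrating methyl group should moderate the barrier. The forecaster expected C4-C3 to change before C8-C1. It reasoned that the electron deficiency at C4 would pull the methyl group across. The forecaster concluded that the path would run in two stages through a carbene-like region. It expected a late transition state, since the methyl shift should still be incomplete at the saddle.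

Now to the path itself, and two conventions come in here. Barriers are counted from the minimum at the reactant end of the path; unless something else is named they are given in electronic energy, in the gas phase, at B3LYP-D3(BJ)/def2-SVP. Likewise, the charges are IAO charges and the bond orders are of Wiberg's kind, in the IAO basis.

Keep your eye on three bonds. Take C1, the carbon that has to pass from C8 to C4, and look at C4-C3 beside it. At 26% of the stretch of the path in which the bonds change the electronic energy at B3LYP-D3(BJ)/def2-SVP in the gas phase is 78.4 kcal/mol above the minimum at the reactant end of the path, with C1-C4 at 1.88 Å (bond order 0.42), C4-C3 at 1.46 Å (1.30), C8-C1 at 1.97 Å (0.48).

Where is the highest point of the path? The transition state lies at 29% of the stretch of the path in which the bonds change. And how high is it? The calculation gives a barrier of 79.0 kcal/mol in electronic energy above the minimum at the reactant end of the path at B3LYP-D3(BJ)/def2-SVP in the gas phase. Right beside it stands a barrier of 81.1 kcal/mol in electronic energy above the minimum at the reactant end of the path at ωB97M-V/def2-TZVP//B3LYP-D3(BJ)/def2-SVP in the gas phase.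

The blind forecast of 52.0 kcal/mol for the barrier in electronic energy above the minimum at the reactant end of the path at B3LYP-D3(BJ)/def2-SVP in the gas phase lies 27.0 kcal/mol under the calculated value.

Turning to the place of the saddle, the blind forecast that the transition state would be late does not hold: judged by how far the bond changes have come, the transition state is central.

How many stages does the path have? The forecast that the path would run in two stages does not hold: the path runs in one stage.

Do the bonds change together, or one after the other? Take them one at a time. C8-C1 is half changed at 25% of the stretch of the path in which the bonds change; C1-C4 is half changed at 29% of that stretch; C4-C3 is half changed at 44% of that stretch.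

The blind forecast that C4-C3 would change before C8-C1 along the path has the numbers leaning against it: they put C8-C1 ahead, though not by enough on every measure for a firm call.

What do the same three bonds look like beyond the saddle? At 51% of the stretch of the path in which the bonds change the electronic energy at B3LYP-D3(BJ)/def2-SVP in the gas phase is 62.7 kcal/mol above the minimum at the reactant end of the path, with C1-C4 at 1.59 Å (bond order 0.91), C4-C3 at 1.69 Å (0.77), C8-C1 at 2.17 Å (0.11).

At 51% of that stretch the path is not yet at its end: the energy there lies 63.9 kcal/mol above the minimum at the product end of the path. The step as a whole has a reaction energy in electronic energy between the minima at the two ends of the path at B3LYP-D3(BJ)/def2-SVP in the gas phase that comes to -1.2 kcal/mol.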